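The hydrogen member: `[CH:1]#[N+:7][CH2-:6].CC(=O)OC[C:8]#[C:3]C>>CC(=O)OC[C:8]1=[C:3](C)[CH2:6][N:7]=[CH:1]1`

The methyl member: `C[C:1]#[N+:7][CH2-:6].CC(=O)OC[C:8]#[C:3]C>>CC(=O)OC[C:8]1=[C:3](C)[CH2:6][N:7]=[C:1]1C`

Each of the two reactions drawn here, read from left to right, is a 1,3-dipolar cycloaddition of a nitrile ylide to an alkyne.

The single change sits on C1: the hydrogen member carries a hydrogen there, the methyl member a methyl group. Everything else in the two drawings is identical. C1 is the end carbon of the nitrile ylide, triple-bonded to N7, which bears the formal plus charge. N7 is singly bonded to C6, a methylene carbon with the formal minus charge. The partner, the same in both members, is an alkyne with the triple bond C8-C3. C3 bears a methyl group, and C8 bears a methylene linked through oxygen to an acetyl group, which makes the molecule an acetate ester. In both members the new bonds are C1-C8 and C6-C3, and no drawn bond breaks. C8-C3 is drawn as a double bond in the product, and the carbon-nitrogen triple bond of the ylide is drawn there as a double bond. The varied group stands directly on C1, an atom that takes a new bond. Each product is a five-membered ring with one nitrogen and two double bonds. On that ring, the acetate side chain stays on C8, the methyl group on C3 and the varied group on C1, while C6 is a methylene between C3 and N7.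

Both media are asked on one set of geometries, optimised in the gas phase; the zero of both barriers is the separated molecules; which barrier is the lower is said only for gaps over 1.0 kcal/mol; electronic energy and the level B3LYP-D3(BJ)/def2-SVP hold for every barrier here. The hydrogen member's barrier stands at 6.9 kcal/mol and the methyl member's at 5.4 kcal/mol in the gas phase; between the two lies a gap of 1.5 kcal/mol, the methyl member being the lower. In a conductor-like polarizable continuum model of toluene the barrier is 7.8 kcal/mol for the hydrogen member and 6.1 kcal/mol for the methyl member; between the two lies a gap of 1.7 kcal/mol, the methyl member being the lower. The hydrogen member's barrier moves by +0.9 kcal/mol from the gas phase to the conductor-like model of toluene, the methyl member's by +0.7 kcal/mol; the gap between the two, counted as the methyl member's barrier less the hydrogen member's, changes from -1.5 kcal/mol to -1.7 kcal/mol, by 0.2 kcal/mol. Across 136 counted pairs of 153 reactions in this class, a single barrier moves by a median of 1.0 kcal/mol, the gap of a pair by a median of 0.3 kcal/mol, signs left aside; eight of ten gaps keep within 0.5 kcal/mol; of the 99 pairs whose gap is called in the gas phase, the order is kept in the conductor-like model of toluene by 94, turned round by none and too close to call for 5; this pair is one of those counted. Where a further pair of the class comes in, take the gap in the gas phase as the estimate of the gap in the conductor-like model of toluene, usually to within 0.5 kcal/mol; the barriers themselves move at least twice as far: 1.0 kcal/mol in the median against 0.3 kcal/mol; the 0.5 kcal/mol comes from the spread of the gaps' moves and holds nothing of the error of the continuum model. Worked on this pair: a move of 0.2 kcal/mol, within the 0.5 kcal/mol that eight of ten keep; the methyl member has the lower barrier in the gas phase and in the conductor-like model of toluene alike: the order holds.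

How often such an estimate holds was counted on some computed cases of the class; for further cases it may hold less often.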